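The bonds to be made in `C/[N:6]=[N+:7](\C)[N-:2]C(=O)C(F)(F)F.C=CC[CH:4]=[CH2:3]>>C=CC[C@H:4]1[N:2](C(=O)C(F)(F)F)[N:7](C)[N:6](C)[CH2:3]1` are N6-C3 and N2-C4. The step drawn here, read from left to right, is a 1,3-dipolar cycloaddition of an azimine to an alkene. The azimine is an open chain of three nitrogen atoms. Its end atom N6 carries a methyl group and is drawn with a double bond to the middle atom N7, which carries another methyl group and the formal positive charge. The other end atom, N2, carries the formal negative charge and a carbonyl group whose carbon bears a trifluoromethyl group. The alkene partner is a diene in which a methylene carbon links two vinyl groups. Its reacting double bond is C3-C4: C3 is the terminal methylene end, and C4 bears one hydrogen and the allyl group. N6-N7 drops to a single bond, and C3-C4 drops to a single bond. The product is drawn with no formal charges and holds a five-membered ring of three nitrogen atoms and two carbon atoms, in the sequence N2, N7, N6, C3, C4. In that ring C3 is a methylene carbon, and C4 is a stereocentre with the configuration as drawn. At the saddle point the reacting atoms form a ring of five atoms, and the arrangement is endo, with the allyl group as the reference group. A solvent model enters by single points alone, on the geometries optimised in the gas phase; all barriers rest on electronic energies from B3LYP-D3(BJ)/def2-SVP; barriers are heights above the separated molecules. This step's barrier is 4.7 kcal/mol in the gas phase and 7.2 kcal/mol in a conductor-like polarizable continuum model of toluene: a change of +2.5 kcal/mol. Looking at all 203 counted steps of this class, the median shift of the barrier is +2.3 kcal/mol; eight of ten lie between +1.0 kcal/mol and +3.5 kcal/mol; this step is one of the counted; it lies within that span. When a further step of the class is taken up, the barrier in the conductor-like model of toluene is estimated as the one in the gas phase plus 2.3 kcal/mol; the margin that goes with the estimate is 1.3 kcal/mol (so far does the span reach from its median); the margin speaks of the shift alone and leaves open whether the continuum model is right; more than half of the median shift is margin here (1.3 kcal/mol of 2.3 kcal/mol): the direction carries to a further step, the size much less so. On the present step 4.7 kcal/mol plus 2.3 kcal/mol comes out at 7.0 kcal/mol, and the calculation in the conductor-like model of toluene has 7.2 kcal/mol, a distance of 0.2 kcal/mol, inside the margin; without the 2.3 kcal/mol of the rule the gap is 2.5 kcal/mol. On the same geometries the more reliable ωB97M-V/def2-TZVP gives this step a gas-phase barrier of 11.9 kcal/mol.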